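Student: How close can somebody come to the barrier and the saddle-point geometry of this cycloaddition with nothing but the drawn structures to go on?

Tutor: Let us begin with what the forecaster could see and what it could not. It had the two drawn reactants, the drawn product, the bonds that change, and the method that was going to be applied. It had no energy, no length and no bond order from the calculation. The whole step is `Cl[c:7]1o[cH:8][cH:3][cH:5]1.O=C1C=CC(=O)[CH:9]=[C:6]1F>>O=C1C=CC(=O)[C@@H:9]2[C@@:7]3(Cl)O[C@H:8]([CH:3]=[CH:5]3)[C@:6]12F`. To have names for the two molecules, partner A is `Cl[c:7]1[cH:5][cH:3][cH:8]o1`, which bears C3, C5, C7 and C8, and partner B is `O=C1C=CC(=O)[C:6](F)=[CH:9]1`, which bears C6 and C9.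

Read the drawing before anything else. Partner A is a five-membered ring with one oxygen atom, and its chlorine sits on C7. C8, on the other side of the ring oxygen, carries a hydrogen. Partner B is a six-membered ring with two carbonyl groups, and its fluorine sits on C6, next to C9. C7-C9 forms and C8-C6 forms. In the drawn product C5-C3 rises to a double bond, while C6-C9, C5-C7 and C3-C8 drop to single bonds. The oxygen of partner A ends up as a bridge between C7 and C8.

Now the reasoning from the structures alone. The forecaster reasoned that the two ends of partner A are unequal. It thought that the chlorine would make C7 the poorer nucleophile of the two ends, and that C8 would be the readier one. It therefore expected C8-C6 to be the tighter contact at the saddle point and C7-C9 to be noticeably longer. For the barrier, the forecaster argued that partner A would be a reluctant diene, since it should have to give up the delocalisation of its ring. It also expected a cost for joining two free molecules into one, to be paid on top of the electronic climb. With both new bonds pictured as still long, the forecaster concluded that the transition state should lie on the early side of the path.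

Then the calculation, one item at a time. As to the course of the step, the path runs in one stage. The reacting atoms form a ring of six atoms at the saddle point, in the endo arrangement, and the optimised structure has a single imaginary frequency of 552i cm-1. Take the bond at the chlorine-bearing carbon to start with: the saddle point shows C7-C9 at 2.15 Å at the transition state. On that distance, the forecast of 2.42 Å for C7-C9 is 0.27 Å longer than the calculated value. The other new bond appears as C8-C6 at 1.97 Å. The forecast of 2.18 Å for C8-C6 is 0.21 Å longer than the calculated value.

How far have the bonds come by then? A word on the measures is needed here: the bond orders are of Wiberg's kind, in the IAO basis and the charges are IAO charges, at B3LYP-D3(BJ)/def2-SVP. By that count, C7-C9 stands at 44% of its change in bond order at the transition state, and C8-C6 stands at 54% of its change in bond order. Over both bonds, on average the two forming bonds stand at 49% of their change in bond order. Regarding the place of the saddle point on the path, the blind forecast that the transition state would be early does not hold: the saddle point is central.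

The energies come at the end, and they need a convention: unless something else is named, an energy here is a free energy (harmonic, 1 M) at ωB97M-V/def2-TZVP on geometries from B3LYP-D3(BJ)/def2-SVP in the gas phase, and a barrier is counted from the separated molecules. The electronic part can be taken apart into what each molecule pays and what the pair gets back: the 27.3 kcal/mol of electronic energy to distort partner A, the 17.0 kcal/mol of electronic energy to distort partner B and the electronic interaction energy of -28.6 kcal/mol between them add up to the barrier of 15.7 kcal/mol in electronic energy above the separated molecules at B3LYP-D3(BJ)/def2-SVP in the gas phase. For the product side, the computed balance is a reaction energy in free energy (harmonic, 1 M) between the separate, relaxed molecules of the two sides at ωB97M-V/def2-TZVP//B3LYP-D3(BJ)/def2-SVP in the gas phase that comes to 2.9 kcal/mol. The quantity that the student's question was after is a barrier of 29.9 kcal/mol in free energy (harmonic, 1 M) above the separated molecules at ωB97M-V/def2-TZVP//B3LYP-D3(BJ)/def2-SVP in the gas phase. Here the blind forecast of 28.0 kcal/mol for the barrier in free energy (harmonic, 1 M) above the separated molecules at ωB97M-V/def2-TZVP//B3LYP-D3(BJ)/def2-SVP in the gas phase lies 1.9 kcal/mol under the calculated value and counts as a hit.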